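Problem. Propyne `C#CC` and the methylene-substituted azirine `C=C1C=N1` combine to one open-chain molecule, `C#C/C=N\C(=C)C`, in the reaction `C[C:2]#[CH:4].C1=[N:1][C:7]1=[CH2:5]>>C[C:2](=[CH2:4])/[N:1]=C\[C:7]#[CH:5]`. How high is the barrier of this step, and what is its reaction energy? On the convention of the answer: barriers are counted from the separate reactants, each as the data set optimised it on its own; unless something else is named they are given in electronic energy, in the gas phase, at B3LYP-D3/TZVP. The saddle point and the energies, at B3LYP-D3/TZVP, come from the RGD1 data set, which assigned the saddle point to this reaction with a trained classifier and reports no path followed from it at a DFT level; ours, on the data set's geometries, are the bond orders and charges, at B3LYP-D3(BJ)/def2-SVP.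

Solution. The structures are read before any number. In `C1=[N:1][C:7]1=[CH2:5]` a ring of three atoms holds N1, C7 and one further carbon that is doubly bonded to N1. C7 carries an exocyclic double bond to C5, and C5 carries H5. In `C[C:2]#[CH:4]` the triple bond joins C2, which bears the methyl group, to the terminal carbon C4. In the product N1 is bonded to C2, and the former H5 sits on C4. The ring is gone, and C7 and C5 are joined by a triple bond.

Four bonds are therefore made or lost. C2-N1 forms and C4-H5 forms. N1-C7 breaks and C5-H5 breaks. Two further bonds adjust: C7-C5 rises to a triple bond, and C2-C4 drops to a double bond. The six atoms N1, C2, C4, H5, C5 and C7 can be read round in a closed loop, so the reacting atoms form a ring of six atoms at the transition state.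

What remains open is the kind of transition state. How far has each of the four bonds changed there? Which of the two breaking bonds has changed further? For the terms used below, by bond order is meant the Wiberg bond order in the IAO basis, by charge the IAO charge, at B3LYP-D3(BJ)/def2-SVP on the data set's geometries.

The geometry of the saddle point shows lengths of 1.43 Å for C4-H5 and 2.34 Å for C2-N1 and 1.27 Å for C5-H5 and 2.20 Å for N1-C7 at the transition state. On the two forming bonds, the bond order of C4-H5 at the transition state, 0.36, and that of C2-N1, 0.31, are about the same. On the two breaking bonds, the bond order of N1-C7 at the transition state, 0.41, is smaller than that of C5-H5, 0.52. As shares of the whole change, N1-C7 has made 61% of its change in bond order at the transition state, and C5-H5 has made 44% of its change in bond order. For the forming bonds, C4-H5 has made 38% of its change in bond order, and C2-N1 has made 28% of its change in bond order. Around nitrogen, which gives up one carbon partner and takes another, at the transition state, N1-C7 is further along than C2-N1. The two adjusting bonds show a C7-C5 bond order of 2.25 at the transition state and a C2-C4 bond order of 2.41.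

Where does the transition state stand between the two sides, and how evenly are the changes spread? On the position, on average the four forming and breaking bonds stand at 43% of their change in bond order, and this is a central transition state. For the evenness the calculation gives a synchronicity of 0.85 at the transition state.

How high is the climb? The calculation gives a 45.3 kcal/mol barrier in electronic energy at B3LYP-D3/TZVP in the gas phase (above the separate reactants, each as the data set optimised it on its own). What does the opening of the ring and the new triple bond return on the product side? The calculation gives a reaction energy in electronic energy at B3LYP-D3/TZVP in the gas phase (between the molecules of the two sides, each as the data set optimised it on its own) that comes to -51.0 kcal/mol. For the back reaction the calculation gives a reverse barrier in electronic energy at B3LYP-D3/TZVP in the gas phase (above the product as the data set optimised it on its own) that comes to 96.3 kcal/mol.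

The answer: a barrier of 45.3 kcal/mol in electronic energy at B3LYP-D3/TZVP in the gas phase (above the separate reactants, each as the data set optimised it on its own); a reaction energy of -51.0 kcal/mol in electronic energy at B3LYP-D3/TZVP in the gas phase (between the molecules of the two sides, each as the data set optimised it on its own).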